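The bonds to be made and broken are named by the atom labels in this reaction: `O=[N+]([O-])c1ccc(-c2cc[n:2][c:7]([N:8]=[N+:5]=[N-:4])c2)cc1>>O=[N+]([O-])c1ccc(-c2cc[n:2]3[n:4][n:5][n:8][c:7]3c2)cc1`. As drawn, from left to right, this step is an azide-tetrazole ring closure.

One bond has to be made, N2-N4, and the drawing marks no bond as broken outright. Two further bonds enter the account. C7-N8, drawn as a single bond in the reactant, gains double-bond character. N5-N4 is drawn as a double bond in the reactant and as a ring bond in the product.

The reactant is a pyridine with N2 as its ring nitrogen. C7 is the ring carbon next to N2, and it bears no hydrogen. Its substituent is the azide group, attached through N8, and the chain runs from N8 through N5 to the end atom N4. This chain is drawn with two adjacent double bonds, a formal positive charge on N5 and a formal negative charge on N4. N2 carries no hydrogen and no substituent; its other ring neighbour is a carbon with one hydrogen. The pyridine carbon para to N2 carries a phenyl ring, and that phenyl ring has a nitro group para to the link. No bond of the phenyl ring or the nitro group changes in this step.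

The new N2-N4 bond closes a five-membered ring of four nitrogens and one carbon, fused to the six-membered ring through N2 and C7. N2 now bears N4 as a third ring neighbour, and C7 bears N8 as a ring member.

Both barriers are electronic energies in the gas phase, counted from the reactant at its lowest located minimum, on geometries from B3LYP-D3(BJ)/def2-SVP. The barrier of this step: 20.9 kcal/mol at B3LYP-D3(BJ)/def2-SVP; 20.8 kcal/mol at B3LYP-D3(BJ)/def2-TZVP; the move, -0.1 kcal/mol. Of its class 355 steps are computed alike: for them that move has a median of -0.1 kcal/mol, and eight of ten lie between -0.5 kcal/mol and +0.7 kcal/mol: this step lies inside that span. A small median move, -0.1 kcal/mol: on a next step of this class computed alike allow for 0.8 kcal/mol around the barrier at B3LYP-D3(BJ)/def2-SVP with the median added: so near the sum came to the barrier at B3LYP-D3(BJ)/def2-TZVP in eight of ten or more of these steps. Held against this step: the sum, 20.8 kcal/mol, lies 0.0 kcal/mol from the barrier at B3LYP-D3(BJ)/def2-TZVP, 20.8 kcal/mol: inside the allowance.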